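How does this substituted cyclopropane become its open-chain product, and how high is the barrier on the way? Read the groups at the reacting atoms off the drawing, `CC1(C)[CH2:9][C:7]1(N)[O:8][C:6](=O)O>>CC(C)([CH2:9][C:6](=O)O)[C:7](N)=[O:8]`. In this step a carbon-carbon bond forms, a carbon-carbon bond breaks, a carbon-oxygen bond breaks and a carbon-oxygen single bond becomes a double bond; the steps of its class, steps that start from one molecule, taken from two public data sets and computed anew, all share this pattern of bonds between the same elements. The class takes in which changing bonds share an atom and leaves out all else in a structure; in size the members go up to 10 non-hydrogen atoms.

The reactant is a single molecule built on a three-membered carbon ring. C7 is a ring carbon, and beyond its two ring bonds it bears an amino group and O8. O8 links C7 to C6, the carbon of a carbonate unit, which also carries a doubly bonded oxygen and a hydroxyl group. C9 is the ring methylene next to C7, with two hydrogens on it. The third ring carbon, bonded to both C7 and C9, bears two methyl groups. Trace the atoms from C9 and you pass through C7 and O8 to reach C6: these four atoms form a chain in the reactant, and its two ends are the atoms that become bonded.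

Now for the changes. C9-C6 forms, a new carbon-carbon bond between the ring methylene and the carbonate carbon. C7-C9 breaks, and the three-membered ring opens with it. C6-O8 breaks, and O8 stays on C7 alone. C7-O8 rises to a double bond. At the saddle point C6, O8, C7 and C9 form a ring of four atoms. The product is an open chain with two new functions: C7 now bears the amino group and a double bond to O8, an amide, while C6, now bonded to C9, is the carbon of a carboxylic acid.

Measured from the minimum at the reactant end of the path, the two barriers share one level, B3LYP-D3(BJ)/def2-SVP, which also gave geometries and harmonic frequencies; the gas counts as ideal, 1 atm, 298.15 K; in this class one molecule passes through the saddle point. To reach a free energy of activation the electronic barrier is corrected for zero-point energy, for thermal enthalpy and, through minus the temperature times its change, for entropy. The electronic barrier of this step, 54.8 kcal/mol, becomes 53.0 kcal/mol in free energy: the correction amounts to -1.8 kcal/mol. In the 101 steps counted for this class the median correction is -2.6 kcal/mol, four in five from -4.7 kcal/mol to -1.3 kcal/mol; this step's correction lies inside that range. On a further step of the class take 2.6 kcal/mol off the electronic barrier and keep a margin of 2.1 kcal/mol: that held in at least four of five counted steps. What the median correction gives here, 52.2 kcal/mol, misses the computed 53.0 kcal/mol by 0.8 kcal/mol: inside the margin.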